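Which bonds are new and which are gone on the product side of this step? In the sulfine `N#CC[C:8](CC#N)=[S+:1][O-:3]`, C8 carries two cyanomethyl groups, each a methylene linked to a cyano group, and a double bond to S1, which bears a positive formal charge and is bonded to O3, which bears a negative formal charge. In the alkyne `C[C:5]#[CH:4]`, a triple bond joins C5, which carries a methyl group, to the terminal carbon C4, which carries one hydrogen. The step as drawn is `N#CC[C:8](CC#N)=[S+:1][O-:3].C[C:5]#[CH:4]>>C[C:5]1=[CH:4][O:3][S:1][C:8]1(CC#N)CC#N`. As drawn, from left to right, this step is a 1,3-dipolar cycloaddition of a sulfine (a thiocarbonyl oxide) to an alkyne. The product `C[C:5]1=[CH:4][O:3][S:1][C:8]1(CC#N)CC#N` is one neutral molecule with a five-membered ring. Two bonds are new: C8-C5 forms between the carbon with the cyanomethyl groups and the carbon with the methyl group, and O3-C4 forms between the oxygen of the sulfine and the terminal carbon of the alkyne. C8-S1 drops to a single bond. C5-C4, triple in the alkyne, is a double bond in the product. No atom is lost: every atom of both reactants stands in the one product. S1 and O3 bear no formal charge there. The two levels differ in how the energy is computed, not in the structures: the geometries are those of B3LYP-D3(BJ)/def2-SVP; by reaction energy is meant the difference between the separate, relaxed molecules of the two sides; the comparison is of electronic energies in the gas phase. This step's reaction energy is -62.9 kcal/mol at B3LYP-D3(BJ)/def2-SVP and -51.7 kcal/mol at ωB97M-V/def2-TZVP: the reaction energy shifts by +11.2 kcal/mol. Among the 679 steps counted for this class, the median shift is +11.6 kcal/mol, with eight of ten between +9.0 kcal/mol and +13.7 kcal/mol; among those counted, this step lies inside that span. With a further step of this class in hand, add 11.6 kcal/mol to its reaction energy at B3LYP-D3(BJ)/def2-SVP to estimate the one at ωB97M-V/def2-TZVP, with a margin of 2.6 kcal/mol, as far as that span reaches from the median; the margin tells how well the one level can stand in for the other in this class, not how accurate either is. This step by the rule: -62.9 kcal/mol plus 11.6 kcal/mol comes to -51.3 kcal/mol; the calculation at ωB97M-V/def2-TZVP has -51.7 kcal/mol; the two values lie 0.4 kcal/mol apart, inside the margin.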